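Start with the groups around the reacting atoms in the reaction as drawn, `C[C:7]1=[CH:8][CH:9]=[C:12](c2ccncc2)[CH2:5][CH2:4]1.Cl[C:10]#[CH:1]>>C[c:7]1[cH:8][cH:9][c:12](-c2ccncc2)[cH:5][cH:4]1.Cl[CH:10]=[CH2:1]`. Partner A is `C[C:7]1=[CH:8][CH:9]=[C:12](c2ccncc2)[CH2:5][CH2:4]1`, which bears C4, C5, C7, C8, C9, H5, C12 and H4, and partner B is `[CH:1]#[C:10]Cl`, which bears C1 and C10. Look at the six-membered ring of partner A: C4 and C5 are neighbouring methylene carbons, and C7-C8 and C9-C12 are the ring's two double bonds. What stands next to the methylene carbons? A methyl group sits on C7, which is bonded to C4, and a pyridine ring sits on C12, which is bonded to C5. In partner B, a chlorine sits on C10, and C1 bears one hydrogen. The drawing moves H5 from C5 to C1 and H4 from C4 to C10. The step drawn here, read from left to right, is a transfer of two hydrogens from a cyclohexadiene to an alkyne, drawn as one step. Two bonds form, H5-C1 and H4-C10, and two break, H5-C5 and C4-H4. The ring of partner A comes out as a benzene ring, and the triple bond C1-C10 becomes a double bond.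

So what is open? Do the two hydrogens travel at one moment or in sequence? How long are the four bonds at the saddle point, and how high is the barrier?

Go to the saddle point. The optimised structure has H5-C1 at 1.57 Å and H4-C10 at 1.50 Å and H5-C5 at 1.23 Å and C4-H4 at 1.24 Å at the transition state. The breaking bonds start from H5-C5 at 1.11 Å at the reactant end of the path and C4-H4 at 1.10 Å. The forming bonds finish with H5-C1 at 1.09 Å at the product end of the path and H4-C10 at 1.09 Å.

By bond order is meant the Wiberg bond order in the IAO basis, by charge the IAO charge, at B3LYP-D3(BJ)/def2-SVP. How far has each bond come? The bond order of H5-C1 at the transition state, 0.28, and that of H4-C10, 0.30, are about the same, and the bond order of H5-C5 at the transition state, 0.64, and that of C4-H4, 0.62, are about the same. The four forming and breaking bonds have made 32% of their change in bond order on average at the transition state, and the saddle point is early. And the question of sequence? Along the path C4-H4 and H5-C5 change together, and the path has a single stage.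

What is the ring doing at this point? Its former methylene link shows a C5-C4 bond order of 1.10 at the transition state, and the central link of the diene shows a C8-C9 bond order of 1.20. Which partner gives up electrons on the way? Partner A has given up 0.14 e of charge at the transition state, and partner B has taken up 0.14 e of charge at the transition state.

Now the energies. The level is ωB97M-V/def2-TZVP//B3LYP-D3(BJ)/def2-SVP in the gas phase, the energies are given in electronic energy and a barrier is counted from the complex of the two partners, unless something else is named. How high is the climb? The step has to cross a barrier that comes to 35.9 kcal/mol in electronic energy above the complex of the two partners at ωB97M-V/def2-TZVP//B3LYP-D3(BJ)/def2-SVP in the gas phase. And where does it end? The calculation closes the step with a reaction energy that comes to -55.9 kcal/mol in electronic energy between the minima at the two ends of the path at ωB97M-V/def2-TZVP//B3LYP-D3(BJ)/def2-SVP in the gas phase.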